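Two groups stand beside the reacting atoms of the nitrone `CC(=O)/[CH:2]=[N+:7](/C)[O-:5]`: an acetyl group on C2 and a methyl group on N7, with O5 at the far end of the reacting chain. In the alkene `N#C[C:6](C#N)=[CH2:8]` both cyano groups stand on C6, and the other alkene carbon, C8, is a methylene end that bears two hydrogens. The step as drawn is `CC(=O)/[CH:2]=[N+:7](/C)[O-:5].N#C[C:6](C#N)=[CH2:8]>>CC(=O)[C@H:2]1[N:7](C)[O:5][CH2:8][C:6]1(C#N)C#N`. As drawn, from left to right, this step is a 1,3-dipolar cycloaddition of a nitrone to an alkene.

The nitrone brings a chain of three atoms, C2, N7 and O5, and the alkene brings two, C6 and C8. Each end of the chain meets one alkene carbon. C2-C6 forms between the carbon bearing the acetyl group and the carbon bearing the two cyano groups. O5-C8 forms between the oxygen and the methylene end. C2-N7 drops to a single bond, and C6-C8 drops to a single bond. The formal positive charge on N7 and the formal negative charge on O5 stand in the nitrone alone, and the product is drawn neutral at both atoms. At the saddle point the reacting atoms form a ring of five atoms. The product `CC(=O)[C@H:2]1[N:7](C)[O:5][CH2:8][C:6]1(C#N)C#N` holds a new five-membered ring, in which C2 is a stereocentre bearing its hydrogen and the acetyl group, C6 bears both cyano groups, N7 keeps its methyl group, and C8 is a ring methylene bonded to O5.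

Electronic energies in the gas phase, barriers from the complex of the two partners; both levels on geometries from B3LYP-D3(BJ)/def2-SVP. Counted from the separated molecules this step's barrier at B3LYP-D3(BJ)/def2-SVP is 1.7 kcal/mol: the two first bind to a complex 9.1 kcal/mol below them, and it is from that complex that the climb to the saddle point starts; so the barriers here count from it. The depth of the complex is no sharp number here: in a double-zeta basis close partners borrow each other's basis functions, and that lowers both the complex and the transition state by a few kcal/mol against the separated molecules. Between B3LYP-D3(BJ)/def2-SVP and ωB97M-V/def2-TZVP this step's barrier moves by +0.6 kcal/mol: from 10.8 kcal/mol to 11.4 kcal/mol. Among the 386 steps of its class computed alike the median move is +2.8 kcal/mol; between +1.4 kcal/mol and +4.1 kcal/mol lie eight of ten: this step lies under the lower end of that span. A next step of this class computed alike: its barrier at B3LYP-D3(BJ)/def2-SVP plus the class's median, give or take 1.4 kcal/mol, is what to expect at ωB97M-V/def2-TZVP: it held in eight of ten or more of these steps. On this step itself 10.8 kcal/mol with the median added gives 13.6 kcal/mol, 2.2 kcal/mol from the 11.4 kcal/mol at ωB97M-V/def2-TZVP: outside that allowance; without the median added the miss is 0.6 kcal/mol; this step is one of the 386 steps counted.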